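The forecaster had the structures, the bonds that change, the level and the medium before it. No number of the calculation was in its view. The reactant `CC(=O)[C:1]1=[C:2](C)[N:8](C)[C:5](=[O:3])[C:7]1=[O:10]` is a five-membered ring that runs through C1, C2, N8, C5 and C7 and back to C1. C5 bears O3 and C7 bears O10, while C1 carries an acetyl group and C2 and N8 each carry a methyl group. The step gives `C/[N:8]=[C:2](\C)[C:1](=[C:7]=[O:10])C(C)=O` and carbon monoxide, `[C-:5]#[O+:3]`. Two bonds break, N8-C5 and C5-C7, so C5 leaves the ring together with O3. In the open chain that remains, N8-C2 rises to a double bond, C7-C1 rises to a double bond and C1-C2 drops to a single bond, so the chain carries an imine at N8 and a ketene at C7, while in the leaving carbon monoxide C5-O3 rises to a triple bond.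

The forecaster judged C5-C7 to be the weak link because it would join two electron-poor carbonyl carbons. The forecaster argued that N8-C5 would resist breaking because an amide bond would carry double-bond character from the nitrogen lone pair. A strongly asynchronous saddle point would follow, with C5-C7 largely broken and N8-C5 only slightly stretched. The forecaster reasoned that the barrier would be set mainly by the loss of C5-C7. It thought that the nascent ketene and imine conjugation would repay this loss only in part. The forecaster assumed that an extrusion of this kind would require heating. The forecaster concluded that one bond nearly gone and the other barely started would make a central transition state.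

The geometry comes first. For the amide link, the optimised structures have N8-C5 at 1.40 Å at the reactant end of the path and N8-C5 at 2.15 Å at the transition state. The forecast of 1.55 Å for N8-C5 is 0.60 Å shorter than the calculated value. The path takes the other breaking bond from C5-C7 at 1.56 Å at the reactant end of the path to C5-C7 at 2.37 Å at the transition state. The forecast of 2.10 Å for C5-C7 is 0.27 Å shorter than the calculated value.

Bond orders describe the same saddle point, and the charges are IAO charges and the bond orders are of Wiberg's kind, in the IAO basis, at B3LYP-D3(BJ)/def2-SVP. The bond order of N8-C5 at the transition state, 0.28, is larger than that of C5-C7, 0.18. Along the remaining chain stand a bond order of 1.75 for N8-C2 at the transition state, a bond order of 1.47 for C7-C1 and a bond order of 1.06 for C1-C2. The two carbon-oxygen bonds carry a bond order of 2.35 for C5-O3 and a bond order of 2.04 for C7-O10.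

The charges come from the same analysis. The leaving carbon carries 0.38 e on C5 at the reactant end of the path and then 0.16 e on C5 at the transition state. The ring nitrogen carries -0.15 e on N8 at the reactant end of the path and then -0.23 e on N8 at the transition state. The carbon that keeps O10 carries 0.30 e on C7 at the reactant end of the path and then 0.46 e on C7 at the transition state.

How far has the step come at the saddle point? Along the path the bonds change in one stage. N8-C5 has made 76% of its change in bond order at the transition state, and C5-C7 has made 79% of its change in bond order. On average the two breaking bonds stand at 78% of their change in bond order. The two breaking bonds share a synchronicity of 0.98 at the transition state. They thus break more nearly in step than in the strongly asynchronous saddle point that was forecast. The blind forecast that the transition state would be central does not hold: the saddle point is late.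

Energies come next, and the level is B3LYP-D3(BJ)/def2-TZVP//B3LYP-D3(BJ)/def2-SVP in the gas phase and the energies are given in electronic energy, unless something else is named; a barrier is counted from the minimum at the reactant end of the path. The step as a whole carries a 32.8 kcal/mol reaction energy in electronic energy between the minima at the two ends of the path at B3LYP-D3(BJ)/def2-TZVP//B3LYP-D3(BJ)/def2-SVP in the gas phase. A continuum surrounding enters the picture through two solvents. Going from the gas phase to the SMD (solvation model based on density) continuum model of toluene at B3LYP-D3(BJ)/def2-SVP, in electronic energy, raises the barrier, counted from the reactant at its lowest located minimum, by 4.8 kcal/mol. In the same model, with the other solvent, going from the gas phase to the SMD (solvation model based on density) continuum model of acetonitrile at B3LYP-D3(BJ)/def2-SVP, in electronic energy, raises the barrier, counted from the reactant at its lowest located minimum, by 7.6 kcal/mol.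

How high is the barrier itself? With the saddle point and the minima on both sides kept as optimised at B3LYP-D3(BJ)/def2-SVP, the barrier in electronic energy above the minimum at the reactant end of the path in the gas phase comes to 50.3 kcal/mol at B3LYP-D3(BJ)/def2-SVP, 47.5 kcal/mol at B3LYP/6-31G(d), 58.7 kcal/mol at PBE0-D3(BJ)/def2-SVP, 56.7 kcal/mol at ωB97X-D/def2-SVP and 44.2 kcal/mol at B3LYP-D3(BJ)/def2-TZVP. The blind forecast of 32.0 kcal/mol for the barrier in electronic energy above the minimum at the reactant end of the path at B3LYP-D3(BJ)/def2-TZVP//B3LYP-D3(BJ)/def2-SVP in the gas phase lies 12.2 kcal/mol under the calculated value.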